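In `CO[B:3](OC)[CH2:1][CH:4]=[CH2:8].FC(F)C[CH:7]=[O:6]>>CO[B:3](OC)[O:6][C@@H:7](CC(F)F)[CH2:8][CH:4]=[CH2:1]`, the bonds C8-C7 and B3-O6 have to be made and the bond C1-B3 has to be broken. As drawn, from left to right, this step is an allylboration of an aldehyde.

The boron partner is `CO[B:3](OC)[CH2:1][CH:4]=[CH2:8]`. B3 carries two methoxy groups and the methylene carbon C1. C1 is joined to C4, which bears one hydrogen, and C4 is joined by a double bond to C8, the terminal methylene carbon of the allyl unit. The aldehyde is `FC(F)C[CH:7]=[O:6]`, with O6 as its carbonyl oxygen. Its carbonyl carbon C7 bears one hydrogen and a two-carbon chain: a methylene group next to C7, then an end carbon that carries two fluorine atoms and one hydrogen. That end carbon is separated from C7 by the methylene group, and neither carbon of the chain is among the reacting atoms.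

C8 is the end of the allyl unit that carries no boron, and C8-C7 forms at that end. B3 passes from C1 to O6: B3-O6 forms and C1-B3 breaks. C4-C1 rises to a double bond, C8-C4 drops to a single bond, and O6-C7 drops to a single bond. At the saddle point the reacting atoms B3, O6, C7, C8, C4 and C1 form a ring of six atoms, in the shape of a boat.

The product, `CO[B:3](OC)[O:6][C@@H:7](CC(F)F)[CH2:8][CH:4]=[CH2:1]`, is a borate ester in which B3 bears three oxygen atoms. C7 is a stereocentre as drawn, and its substituents are O6, one hydrogen, the fluorinated chain and the allyl unit, which now ends in C1.

Geometries from B3LYP-D3(BJ)/def2-SVP; on them electronic energies in the gas phase, barriers from the separated molecules. +6.2 kcal/mol: by so much this step's barrier moves from B3LYP-D3(BJ)/def2-SVP, 6.3 kcal/mol, to ωB97M-V/def2-TZVP, 12.5 kcal/mol. In its class, 56 steps computed alike, the same change comes to +7.0 kcal/mol in the median and to between +5.5 kcal/mol and +8.9 kcal/mol in eight of ten: this step lies inside that span. Add the class's median to a barrier at B3LYP-D3(BJ)/def2-SVP: in eight of ten or more of these steps the sum lay within 1.9 kcal/mol of the barrier at ωB97M-V/def2-TZVP; on a next step of the class allow for as much. For this step too the sum came within the allowance: 13.3 kcal/mol, 0.8 kcal/mol from its barrier at ωB97M-V/def2-TZVP.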